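`C=C/[CH:2]=[N+:6](/C)[O-:1].FC(F)(F)C[C:4]#[CH:9]>>C=C[C@@H:2]1[N:6](C)[O:1][CH:9]=[C:4]1CC(F)(F)F`

`C=C/[CH:2]=[N+:6](/C)[O-:1].FC[C:4]#[CH:9]>>C=C[C@@H:2]1[N:6](C)[O:1][CH:9]=[C:4]1CF`

As drawn, from left to right, either reaction is a 1,3-dipolar cycloaddition of a nitrone to an alkyne.

The trifluoromethyl member and the fluoro member differ at one place in the alkyne: the methylene carbon bonded to C4 carries a trifluoromethyl group in the trifluoromethyl member and a fluorine atom in the fluoro member. The changed group stands neither on a reacting atom nor next to one, with the methylene carbon lying between it and C4. Everything else is shared. Each alkyne is terminal, with a hydrogen on C9. The nitrone is one molecule in both reactions: C2 and N6 are joined by a double bond, N6 has a positive formal charge and a methyl group, O1 has a negative formal charge, and C2 has a vinyl group. In both reactions two bonds form, C2-C4 and O1-C9, and none is drawn as breaking. C2-N6 drops to a single bond, and C4-C9 drops from a triple to a double bond. Each product is a neutral five-membered ring of C2, N6, O1, C9 and C4, in which N6 and O1 are bonded to each other. C2 in the ring is a stereocentre, drawn in one configuration, with its vinyl group and one hydrogen.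

Gaps of 1.0 kcal/mol or less are left uncalled; the level and the medium stay the same throughout: B3LYP-D3(BJ)/def2-SVP, in the gas phase; either member's barrier starts from the separated molecules; both kinds of energy are asked on one set of geometries, optimised at B3LYP-D3(BJ)/def2-SVP, with the harmonic frequencies from there; a zero-point-corrected energy holds the electronic energy and the zero-point energy of the harmonic vibrations.

In electronic energy one finds a barrier of 8.2 kcal/mol for the trifluoromethyl member and of 6.9 kcal/mol for the fluoro member: the fluoro member has the lower one, by 1.3 kcal/mol.

In the zero-point-corrected energy, the trifluoromethyl member has a barrier of 9.3 kcal/mol and the fluoro member one of 8.0 kcal/mol; the gap is 1.3 kcal/mol, and the lower barrier is the fluoro member's.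

From electronic energy to the zero-point-corrected energy the trifluoromethyl member's barrier moves by +1.1 kcal/mol and the fluoro member's by +1.1 kcal/mol; the gap, the fluoro member's barrier less the trifluoromethyl member's, stays at -1.3 kcal/mol: no move, to the tenth.

Among 266 counted pairs that 274 reactions of the class form, the median size of a barrier's move is 1.2 kcal/mol, that of a gap's move 0.1 kcal/mol; 0.3 kcal/mol or less holds for eight of ten gaps; where the gap is called in electronic energy, in 183 pairs, the order holds in the zero-point-corrected energy in 178, turns in none and is too close to call in 5; the count holds this pair too.

If a further pair of this class is in question, the gap in the zero-point-corrected energy is usually found within 0.3 kcal/mol of the gap in electronic energy; against a gap's 0.1 kcal/mol, a barrier's own median move is 1.2 kcal/mol: twice as much or more; how true the harmonic treatment is lies outside these numbers.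

With 0.0 kcal/mol, the move of this pair's gap lies within the 0.3 kcal/mol that eight of ten keep; the pair's order holds: the fluoro member has the lower barrier in electronic energy and in the zero-point-corrected energy.

How often such an estimate holds was counted on some computed cases of the class; for further cases it may hold less often.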